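`C[O:5][C@@H:1](C)[CH2:3][NH2:4]`

A: The reactant has a methoxy group on C1, which also carries a methyl group and a hydrogen. Next to it sits C3, a methylene end that bears the amino group.

B: And the change as drawn?

A: `C[O:5][C@@H:1](C)[CH2:3][NH2:4]>>C[O:5][CH2:3][C@@H:1](C)[NH2:4]`. The amino nitrogen N4 moves from C3 to C1, and the methoxy oxygen O5 moves from C1 to C3. So two bonds form, C1-N4 and C3-O5, and two break, C1-O5 and C3-N4.

B: What would one expect from those structures alone, with no number in hand?

A: The forecaster pictured both groups bridging C1 and C3 with partial bonds to both carbons. The forecaster reasoned that a neutral closed-shell molecule would have nothing to pay for such bridging, and it judged the barrier from that.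

B: Which bond would go first?

A: The forecaster expected C1-O5 to break ahead of C3-N4. It reasoned that the methoxy oxygen would be the better leaving group, and that C3-N4 would let go only once O5 had started to reach C3.

B: And the transition state?

A: The transition state should sit central with both groups half-bridged. The bond changes should be staggered, and the forecaster concluded that the path would run in two stages through one transition state.

B: Then to the calculation. How are its energies and bond orders to be read?

A: Unless something else is named, an energy here is an electronic energy at B3LYP-D3(BJ)/def2-SVP in the gas phase, and a barrier is counted from the minimum at the reactant end of the path. Bond orders are Wiberg bond orders in the IAO basis.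

B: Look at C1. What do C1-O5 and C1-N4 show on the climb?

A: 25% into the stretch of the path in which the bonds change, the electronic energy at B3LYP-D3(BJ)/def2-SVP in the gas phase stands at 65.5 kcal/mol above the minimum at the reactant end of the path; C1-N4 is 1.95 Å long (bond order 0.26), C3-O5 is 2.40 Å long (0.02), C1-O5 is 2.03 Å long (0.52), C3-N4 is 1.50 Å long (0.93).

B: Where does the transition state lie?

A: The transition state lies at 50% of the stretch of the path in which the bonds change. The blind forecast that the transition state would be central holds: the four forming and breaking bonds have made 49% of their change in bond order at the transition state, on average: by that measure (under 40% early, over 60% late) it is central; where it lies on the way, in per cent of the stretch, is another measure.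

B: How high does it stand?

A: The calculation gives a barrier in electronic energy above the minimum at the reactant end of the path at ωB97M-V/def2-TZVP//B3LYP-D3(BJ)/def2-SVP in the gas phase that comes to 84.9 kcal/mol. The path itself has a barrier in electronic energy above the minimum at the reactant end of the path at B3LYP-D3(BJ)/def2-SVP in the gas phase that comes to 85.2 kcal/mol. The blind forecast of 60.0 kcal/mol for the barrier in electronic energy above the minimum at the reactant end of the path at B3LYP-D3(BJ)/def2-SVP in the gas phase came out 25.2 kcal/mol too low.

B: Do the bonds change together or one after the other?

A: C1-O5 is half changed at 27% of the stretch of the path in which the bonds change, and C3-N4 is half changed at 63% of that stretch. On those two bonds, the blind forecast that C1-O5 would change before C3-N4 along the path holds: along the path C1-O5 changes before C3-N4. As for the overall course, the forecast that the path would run in two stages does not hold: the path runs in one stage.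

B: And C3? What do C3-O5 and C3-N4 show further on?

A: 99% into the stretch of the path in which the bonds change, the electronic energy at B3LYP-D3(BJ)/def2-SVP in the gas phase stands at 24.2 kcal/mol above the minimum at the reactant end of the path; C1-N4 is 1.47 Å long (bond order 0.98), C3-O5 is 1.65 Å long (0.84), C1-O5 is 2.43 Å long (0.01), C3-N4 is 2.19 Å long (0.07). At 99% of that stretch the path is not yet at its end: the energy there lies 24.3 kcal/mol above the minimum at the product end of the path. The whole step has a reaction energy in electronic energy between the minima at the two ends of the path at B3LYP-D3(BJ)/def2-SVP in the gas phase that comes to -0.1 kcal/mol.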